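Which groups sit at the reacting atoms? The step is drawn as `[F:7][C:8][F:3].CC[C:1]#[C:9]C(=O)OC>>CC[C:1]1=[C:9](C(=O)OC)[C@:8]1([F:7])[F:3]`.

As drawn, from left to right, this step is an addition of a singlet carbene to an alkyne (a cyclopropene forms).

What is each molecule on the left? One, `[F:7][C:8][F:3]`, is difluorocarbene: its carbon, C8, carries F7 and F3 and has no further substituent. The other, `CC[C:1]#[C:9]C(=O)OC`, is an alkyne that is also a methyl ester. Its triple bond joins C1 and C9. C1 carries an ethyl group; C9 carries the ester group, bound through its carbonyl carbon.

What stands on the right? The product, `CC[C:1]1=[C:9](C(=O)OC)[C:8]1([F:7])[F:3]`, is a single molecule, a cyclopropene that holds every atom of both molecules on the left. Its ring atoms are C8, C1 and C9.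

Which bonds are new? Two bonds form, C8-C1 and C8-C9, both at the carbene carbon. C8 has two bonds in the carbene and four in the product.

Which bonds are gone? No bond breaks as drawn. C1-C9 is a triple bond in the alkyne and a double bond in the product.

The two levels differ in how the energy is computed, not in the structures: the geometries are those of B3LYP-D3(BJ)/def2-SVP; the energies are electronic, in the gas phase; a reaction energy is the difference between the separate, relaxed molecules of the two sides.

The reaction energy of this step is -57.2 kcal/mol at B3LYP-D3(BJ)/def2-SVP, -51.2 kcal/mol at ωB97M-V/def2-TZVP; that is a shift of +6.0 kcal/mol.

Within the class, over 239 counted steps, the median shift is +6.1 kcal/mol and eight of ten fall between +5.0 kcal/mol and +7.3 kcal/mol; this step is among those counted and lies inside that span.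

For a further step in this class, add 6.1 kcal/mol to its reaction energy at B3LYP-D3(BJ)/def2-SVP to estimate the one at ωB97M-V/def2-TZVP, usually to within 1.2 kcal/mol, that span's farthest reach from its median; the margin is on the shift between the two levels alone, not on how accurate either level is.

For this step the rule yields -57.2 kcal/mol plus 6.1 kcal/mol, that is -51.1 kcal/mol; at ωB97M-V/def2-TZVP the calculation gives -51.2 kcal/mol; the two values lie 0.1 kcal/mol apart, inside the margin.

How often such an estimate holds was counted on some computed cases of the class; for further cases it may hold less often.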